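I start with what is drawn. The diene is `C=C/C=C/OC`, with labels `CO/[CH:7]=[CH:3]/[CH:6]=[CH2:9]`. A methoxy group sits on C7, and C9 is a plain methylene end. The other molecule is `N#C/C=C/Cl`, with labels `N#C/[CH:4]=[CH:5]/Cl`. Its cyano group sits on C4 and its chlorine on C5.

Now the bonds. C9-C4 forms. C7-C5 forms. C6-C3 rises to a double bond. C9-C6, C3-C7 and C4-C5 each drop to a single bond. The product is `CO[C@H]1C=CC[C@@H](C#N)[C@@H]1Cl`, a six-membered carbon ring. The methoxy carbon and the chlorine carbon end up as neighbours. The reacting atoms form a ring of six atoms at the saddle point, and its shape is endo.

What would one expect from this alone? The forecaster reasoned that the methoxy group pushes up the diene's filled orbital. It reasoned that the cyano group pulls down the empty orbital of the other molecule. The forecaster thought that this pairing of the ends should ease the climb against an unsubstituted pair. It thought that the chlorine helps only weakly, so the barrier should stay clear of very low values. For the reaction energy, the forecaster argued that trading two pi bonds for two sigma bonds should release a great deal. It expected the lost conjugation on both molecules to cost a small part of that.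

I need a convention before any energy: the level is ωB97M-V/def2-TZVP//B3LYP-D3(BJ)/def2-SVP in the gas phase and the energies are given in electronic energy, unless something else is named; a barrier is counted from the separated molecules. The saddle point then has a barrier of 20.7 kcal/mol in electronic energy above the separated molecules at ωB97M-V/def2-TZVP//B3LYP-D3(BJ)/def2-SVP in the gas phase. On the height of the climb, the blind forecast of 16.5 kcal/mol for the barrier in electronic energy above the separated molecules at ωB97M-V/def2-TZVP//B3LYP-D3(BJ)/def2-SVP in the gas phase came out 4.2 kcal/mol too low. The two sides of the reaction are separated by a reaction energy of -42.2 kcal/mol in electronic energy between the separate, relaxed molecules of the two sides at ωB97M-V/def2-TZVP//B3LYP-D3(BJ)/def2-SVP in the gas phase. The blind forecast of -36.0 kcal/mol for the reaction energy in electronic energy between the separate, relaxed molecules of the two sides at ωB97M-V/def2-TZVP//B3LYP-D3(BJ)/def2-SVP in the gas phase came out 6.2 kcal/mol too high.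

That is one number for one saddle point. I keep the geometries and change the level: the barrier in electronic energy above the separated molecules in the gas phase, always with the saddle point and the minima on both sides as optimised at B3LYP-D3(BJ)/def2-SVP, comes to 14.9 kcal/mol at B3LYP-D3(BJ)/def2-SVP, 25.1 kcal/mol at B3LYP/6-31G(d), 15.8 kcal/mol at PBE0-D3(BJ)/def2-TZVP, 20.4 kcal/mol at ωB97X-D/6-311+G(d,p) and 20.7 kcal/mol at ωB97M-V/def2-TZVP. I take the shifts one at a time. Going from B3LYP-D3(BJ)/def2-SVP to B3LYP/6-31G(d)//B3LYP-D3(BJ)/def2-SVP, in electronic energy in the gas phase, raises the barrier, counted from the separated molecules, by 10.2 kcal/mol. Going from B3LYP-D3(BJ)/def2-SVP to PBE0-D3(BJ)/def2-TZVP//B3LYP-D3(BJ)/def2-SVP, in electronic energy in the gas phase, moves the barrier, counted from the separated molecules, by 0.8 kcal/mol, which counts as about the same. Going from B3LYP-D3(BJ)/def2-SVP to ωB97X-D/6-311+G(d,p)//B3LYP-D3(BJ)/def2-SVP, in electronic energy in the gas phase, raises the barrier, counted from the separated molecules, by 5.4 kcal/mol.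

What surrounds the molecules is my remaining question. Going from the gas phase to a conductor-like polarizable continuum model of toluene at B3LYP-D3(BJ)/def2-SVP, in electronic energy, moves the barrier, counted from the separated molecules, by 0.2 kcal/mol, which counts as about the same. Going from the gas phase to the SMD (solvation model based on density) continuum model of toluene at B3LYP-D3(BJ)/def2-SVP, in electronic energy, moves the barrier, counted from the separated molecules, by 0.3 kcal/mol, which counts as about the same. Going from the gas phase to a conductor-like polarizable continuum model of acetonitrile at B3LYP-D3(BJ)/def2-SVP, in electronic energy, moves the barrier, counted from the separated molecules, by 0.4 kcal/mol, which counts as about the same. Going from the gas phase to the SMD (solvation model based on density) continuum model of acetonitrile at B3LYP-D3(BJ)/def2-SVP, in electronic energy, moves the barrier, counted from the separated molecules, by 0.1 kcal/mol, which counts as about the same.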